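The bonds that have to be made and broken in `N#CC[C:3]1=[CH:8][CH2:4][S:5](=O)(=O)[C@@H:9]1c1ccccc1>>N#CC/[C:3]([CH:8]=[CH2:4])=[CH:9]/c1ccccc1.O=[S:5]=O` are five: C4-S5, C9-S5, C4-C8, C3-C9 and C8-C3. The reactant, `N#CC[C:3]1=[CH:8][CH2:4][S:5](=O)(=O)[C@@H:9]1c1ccccc1`, is a five-membered ring of S5, C4, C8, C3 and C9, and its one ring double bond is C8-C3. S5 carries two doubly bonded oxygen atoms and has two carbon neighbours, C4 and C9. C4 is a methylene carbon and C8 bears one hydrogen. C3 bears the cyanomethyl group, and C9 bears one hydrogen and the phenyl group. As drawn, C9 is a stereocentre.

Now read across the arrow. C4-S5 breaks and C9-S5 breaks, and the ring opens at sulfur. S5 departs with both its oxygen atoms as `O=S=O`, so one molecule becomes two, and sulfur, which enters the step with four bonded neighbours, ends it with two. What remains is the diene `[CH2:4]=[CH:8]/[C:3](=[CH:9]\c1ccccc1)CC#N`, a chain running C4, C8, C3, C9 with C4 as its methylene end. C4-C8 rises to a double bond, C3-C9 rises to a double bond, and C8-C3 drops to a single bond. No pair of atoms that is unbonded in the reactant is bonded in the products, so every bond made here is a gain in order between atoms already joined. The hydrogens on C4, C8 and C9 stay in place, the cyanomethyl group stays on C3, and the phenyl group stays on C9. The drawing of the product gives C3-C9 a defined arrangement of its substituents, and C9 is no stereocentre there. Read from the drawings alone, the sequence of the two breakings stays open. The question left is the height of the saddle point between these two ends.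

Each number in a solvent rests on single points at the gas-phase geometries, in electronic energy at B3LYP-D3(BJ)/def2-SVP, and is set against the gas phase; the barrier is counted from the minimum at the reactant end of the path; up to 0.5 kcal/mol counts as about the same. The calculation finds for this step a barrier of 19.2 kcal/mol in the gas phase. With the conductor-like model, acetonitrile raises the barrier by 3.2 kcal/mol; toluene raises it by 1.7 kcal/mol. With SMD, acetonitrile raises the barrier by 3.2 kcal/mol; toluene raises it by 1.2 kcal/mol. Which of the two continuum models is used, the conductor-like one or SMD, moves the barrier by no more than 0.5 kcal/mol for either solvent. Charges are IAO charges. The labelled atoms are the ring carbons C3, C4, C8 and C9 and the sulfur S5 of the reactant; at them C4-S5 and C9-S5 break, C4-C8 and C3-C9 rise to double bonds, and C8-C3 drops to a single bond. At the transition state the labelled atoms bear 0.64 e less charge, signs aside, than at the reactant end of the path. Take 100 steps computed alike whose labelled atoms bear over 0.10 e less charge, signs aside, at the transition state: acetonitrile in the conductor-like model lowers the barrier in 31 of them, leaves it about the same in 35 and raises it in 34; this step is among the 34 with the higher barrier; in SMD acetonitrile raises this step's barrier. B3LYP-D3(BJ)/def2-SVP puts this step's gas-phase barrier too low: on the same geometries ωB97M-V/def2-TZVP gives 33.5 kcal/mol.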